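Two new bonds have to be made in the reaction in front of you, `O=S(=O)(c1ccccc1)[CH:3]=[N+:5]=[N-:7].CS[C:2]#[CH:4]>>CS[C:2]1=[CH:4][N:7]=[N:5][C@@H:3]1S(=O)(=O)c1ccccc1`: C3-C2 and N7-C4. What has to give way to make room for them? Start with C3-N5. It is a double bond on the left, and in the drawn product C3-N5 drops to a single bond. C2-C4 is drawn as a triple bond on the left and as a double bond on the right. N7-N5 is drawn double on both sides. No bond is drawn as breaking outright, and every atom that starts in a molecule stays attached to its neighbours.

Now read the two molecules. In `[N-:7]=[N+:5]=[CH:3]S(=O)(=O)c1ccccc1`, C3 carries a hydrogen and the phenylsulfonyl group, and the chain runs from C3 through N5, with its formal positive charge, to N7, with its formal negative charge. In `[CH:4]#[C:2]SC`, C2 carries the methylthio group and C4 carries a hydrogen. Read the pairing off the labels: C3 joins C2, the carbon with the methylthio group, and N7 joins C4, the carbon with the hydrogen. The drawn product holds a five-membered ring. Walk round it and you meet C2, C4, N7, N5 and C3, and you find the phenylsulfonyl group still sitting on C3.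

The step drawn here, read from left to right, is a 1,3-dipolar cycloaddition of a diazo compound to an alkyne.

Now for the path, and you need two conventions for it. What follows is electronic energy at B3LYP-D3(BJ)/def2-SVP in the gas phase wherever nothing else is named, with each barrier counted from the complex of the two partners. By bond order is meant the Wiberg bond order in the IAO basis.

Follow the atom pairs C3 with C2 and N7 with C4 along the path: at 3% of the stretch of the path in which the bonds change the electronic energy at B3LYP-D3(BJ)/def2-SVP in the gas phase is 12.0 kcal/mol above the complex of the two partners, with C3-C2 at 2.63 Å (bond order 0.06), N7-C4 at 2.56 Å (0.07).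

Where does the transition state lie? The transition state comes at 33% of the stretch of the path in which the bonds change. And how far have the bond changes come there? Judged by how far the bond changes have come, the transition state is early. How high is it? The calculation gives an 18.6 kcal/mol barrier in electronic energy above the complex of the two partners at B3LYP-D3(BJ)/def2-SVP in the gas phase. Right beside it stands a 22.5 kcal/mol barrier in electronic energy above the complex of the two partners at ωB97M-V/def2-TZVP//B3LYP-D3(BJ)/def2-SVP in the gas phase.

Along the path the bonds change in one stage.

Now turn to C3-C2 and N7-C4 once more: at 98% of the stretch of the path in which the bonds change the electronic energy at B3LYP-D3(BJ)/def2-SVP in the gas phase is 37.6 kcal/mol below the complex of the two partners, with C3-C2 at 1.58 Å (bond order 0.98), N7-C4 at 1.52 Å (1.04). At 98% of that stretch the path is not yet at its end: the energy there lies 14.6 kcal/mol above the minimum at the product end of the path. For the step as a whole you get a -52.2 kcal/mol reaction energy in electronic energy between the minima at the two ends of the path at B3LYP-D3(BJ)/def2-SVP in the gas phase.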